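`COc1ccccc1[S@@:7](=[O:3])[S:2][CH3:4]`

An aryl ring with a methoxy group ortho to the sulfur-bearing carbon sits on S7, and a methyl group, C4 with H4 among its hydrogens, sits on S2, in the step `COc1ccccc1[S@@:7](=[O:3])[S:2][CH3:4]>>COc1ccccc1[S:7][OH:3].[S:2]=[CH2:4]`. As drawn, from left to right, this step is a syn elimination of a thiosulfinate over five centres, giving a thiocarbonyl compound and a sulfenic acid.

What are the molecules on the two sides? On the left stands one molecule, `COc1ccccc1[S@@:7](=[O:3])[S:2][CH3:4]`, in which S7 carries a doubly bonded O3 and is joined to S2. On the right stand two: `COc1ccccc1[S:7][OH:3]`, the sulfenic acid, with a hydroxyl unit of O3 and H4 on S7, and `[CH2:4]=[S:2]`, the thiocarbonyl compound, with C4 as its methylene end. All three species are drawn with no formal charge.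

Which bonds are new, and which are gone? H4-O3 forms. H4-C4 breaks, and S2-S7 breaks. C4-S2 rises to a double bond, and S7-O3 drops to a single bond.

What becomes of each sulfur? S2 starts with two neighbours, S7 and C4, and ends with C4 as its sole partner. S7 is a stereocentre as drawn on the left; on the right it is drawn with no configuration.

How do the reacting atoms connect? At the transition state they form a ring of five atoms, in the sequence S7, O3, H4, C4, S2.

Energies, geometries and harmonic frequencies alike come from B3LYP-D3(BJ)/def2-SVP, gas phase; each reaction energy is the difference between the separate, relaxed molecules of the two sides: what the product side has, less what the reactant side has; throughout this class one molecule becomes two; each species counts as an ideal gas at 1 atm, 298.15 K. The electronic reaction energy of this step, 21.2 kcal/mol, becomes 8.0 kcal/mol in free energy: the correction amounts to -13.2 kcal/mol. By itself the entropy term is -11.2 kcal/mol: each of the two products has translation and rotation of its own, where the one reactant had a single share; beside the entropy term stands -2.0 kcal/mol of zero-point energy and thermal enthalpy. Whatever the class, over 8,144 computed steps in which one molecule becomes two, the largest with 24 non-hydrogen atoms, the median of the corrections is -15.1 kcal/mol and four in five fall between -17.1 kcal/mol and -13.3 kcal/mol; for a step whose class is not counted, that gives: electronic reaction energy less 15.1 kcal/mol, margin 2.0 kcal/mol. That margin comes from the steps counted, most of which lose a small molecule, and does not hold for every class: many steps that split a molecule take off about 18 kcal/mol. Among 83 counted steps of this class the median correction is -14.2 kcal/mol; -15.4 kcal/mol to -13.5 kcal/mol holds four in five; the step told here stands over that range. For a further step of the class: take 14.2 kcal/mol off its electronic reaction energy to obtain the one in free energy; margin 1.2 kcal/mol (how far that range reaches from its median); neither margin says how accurate a reaction energy is at this level: each measures the spread of the correction. For this step the count of molecules alone leads to 6.1 kcal/mol, the calculation to 8.0 kcal/mol: a gap of 1.9 kcal/mol, inside the count's margin of 2.0 kcal/mol. With the class's median instead, 21.2 kcal/mol less 14.2 kcal/mol makes 7.0 kcal/mol, 1.0 kcal/mol away from the computed 8.0 kcal/mol, inside the class's margin of 1.2 kcal/mol; on this step the class's rule is the closer of the two; since the class's margin is the longer side of the class's range, a step beyond the end nearer the median can still lie inside that margin.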